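`CCC(=O)[C:7]([CH-:1][N+:4]#[C:3]C)=[C:8](C)[CH3:6]>>CCC(=O)/[C:7](=[CH:1]/[N:4]=[CH:3]/C)[C:8](C)=[CH2:6]`

`C[C:3]#[N+:4][CH-:1][C:7](Oc1ccccc1)=[C:8](C)[CH3:6]>>C/[CH:3]=[N:4]/[CH:1]=[C:7](/Oc1ccccc1)[C:8](C)=[CH2:6]`

Read from left to right, both reactions drawn here are of one class: each is a [1,6] shift of hydrogen from a methyl group, cis to the dipole on the far carbon of the vinyl group, to the nitrile carbon of a C-vinyl nitrile ylide, giving a 2-azatriene.

The same six-atom chain runs through the propanoyl member and the phenoxy member: C6, a methyl carbon, then C8, C7, C1, N4 and C3. Each reactant carries a second methyl group on C8 and a methyl group on C3. C8 and C7 share a double bond, C1 bears one hydrogen and the formal negative charge, and N4 bears the formal positive charge and is triply bonded to C3.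

In the same step for both members, H6-C6 breaks and H6-C3 forms. C6-C8 rises to a double bond, C8-C7 drops to a single bond, and C7-C1 rises to a double bond. The nitrile triple bond is drawn as a carbon-nitrogen double bond in the products.

The one group changed stands on C7. In the propanoyl member, C7 carries the carbonyl carbon of a propanoyl group, a ketone with an ethyl chain. In the phenoxy member, C7 carries an oxygen joined to a benzene ring. C7 is neither end of the hydrogen shift: it sits between C8 and C1, two bonds from C6 and three from C3.

Each product is an uncharged azatriene, with a methylene end at C6 and with C3 now bearing the former H6 beside its methyl group.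

No lower barrier is named where the two lie within 1.0 kcal/mol; each structure is the one optimised at B3LYP-D3(BJ)/def2-SVP, whatever the level of its energy; the numbers compared are electronic energies in the gas phase; either member's barrier starts from the reactant at its lowest located minimum.

The propanoyl member's barrier stands at 8.6 kcal/mol and the phenoxy member's at 13.4 kcal/mol at B3LYP-D3(BJ)/def2-SVP; the gap is 4.8 kcal/mol, and the lower barrier is the propanoyl member's.

For the propanoyl member the barrier at ωB97M-V/def2-TZVP is 12.6 kcal/mol, for the phenoxy member it is 15.9 kcal/mol; between the two lies a gap of 3.3 kcal/mol, the propanoyl member being the lower.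

The barriers move by +4.0 kcal/mol for the propanoyl member and by +2.5 kcal/mol for the phenoxy member between B3LYP-D3(BJ)/def2-SVP and ωB97M-V/def2-TZVP; the gap between the two, counted as the phenoxy member's barrier less the propanoyl member's, changes from +4.8 kcal/mol to +3.3 kcal/mol, by 1.5 kcal/mol.

For the 162 pairs counted in this class, which 148 reactions make up, by size, the median move is 2.9 kcal/mol for a barrier and 0.4 kcal/mol for a gap, and eight gaps of ten move by 0.7 kcal/mol or less; taken over the 55 pairs whose gap is called at B3LYP-D3(BJ)/def2-SVP: the same order at ωB97M-V/def2-TZVP in 45, the other order in none, too close to call in 10; the class's count takes in this pair too.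

Should a further pair of this class come up, carry the gap over from B3LYP-D3(BJ)/def2-SVP to ωB97M-V/def2-TZVP unchanged and allow 0.7 kcal/mol, which covers eight cases of ten; a barrier by itself moves by 2.9 kcal/mol in the median, at least twice as far as a gap (0.4 kcal/mol); these numbers leave aside how near either level comes to the truth.

With 1.5 kcal/mol, the move of this pair's gap lies beyond the allowance of 0.7 kcal/mol; the pair's order holds: the propanoyl member has the lower barrier at B3LYP-D3(BJ)/def2-SVP and at ωB97M-V/def2-TZVP.

How often such an estimate holds was counted on some computed cases of the class; for further cases it may hold less often.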